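Groups at the reacting carbons, read off the drawing: `O=[C:9]=[CH2:2].O=[C:3]=[CH:6]Cl>>O=[C:9]1[CH2:2][C:3](=O)[C@@H:6]1Cl`. As drawn, from left to right, this step is a [2+2] cycloaddition of two ketenes to a cyclobutane-1,3-dione. The left molecule is ketene itself, `O=[C:9]=[CH2:2]`: C9, the central carbon, carries oxygen by a double bond, and its second double bond goes to C2, a methylene end with two hydrogens. The right molecule is chloroketene, `O=[C:3]=[CH:6]Cl`: C3 is its central carbon, carrying oxygen, and C6 at the other end holds one hydrogen and the chlorine. C2-C3 forms between the methylene end of ketene and the central carbon of chloroketene. C9-C6 forms between the central carbon of ketene and the chlorine-bearing carbon. C2-C9 drops to a single bond, and C6-C3 drops to a single bond. The product, `O=[C:9]1[CH2:2][C:3](=O)[CH:6]1Cl`, is a ring of four carbons; C6 is not a stereocentre, as only the labels tell its two ring branches apart. As its zero a barrier has the separated molecules; all barriers rest on electronic energies from B3LYP-D3(BJ)/def2-SVP; a solvent model enters by single points alone, on the geometries optimised in the gas phase. For this step a barrier of 10.2 kcal/mol in the gas phase stands beside one of 5.0 kcal/mol in a conductor-like polarizable continuum model of acetonitrile, and the shift is -5.2 kcal/mol. With 45 steps of this class counted, the median shift of the barrier is -4.7 kcal/mol; eight of ten lie between -6.5 kcal/mol and -3.3 kcal/mol; this step does not belong to those counted and lies within that span. For a further step that belongs to this class, the class's rule gives that step's barrier in the conductor-like model of acetonitrile as the one in the gas phase less 4.7 kcal/mol; the margin that goes with the estimate is 1.8 kcal/mol, the span's greatest distance from the median; the margin tells how well the one medium's barrier can stand in for the other's, nothing on the continuum model's accuracy. With this step's own numbers the rule reads 10.2 kcal/mol less 4.7 kcal/mol, or 5.5 kcal/mol; the calculation in the conductor-like model of acetonitrile gives 5.0 kcal/mol; the gap, 0.5 kcal/mol, lies inside the margin; with nothing taken off the gap would be 5.2 kcal/mol.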